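The step in question is `COc1cccc([C:6]#[C:7][CH2:2][N+:8](C)(C)[O-:3])c1>>COc1cccc([C:6](=[C:7]=[CH2:2])[O:3][N:8](C)C)c1`. As drawn, the reactant carries an aryl ring on C6, one end of the alkyne, and that ring bears a methoxy group at its meta position. The other alkyne carbon, C7, is joined to the methylene carbon C2, and C2 is bound to N8. N8 holds two methyl groups and the oxygen O3, and the drawing gives N8 a positive and O3 a negative formal charge.

The step drawn here, read from left to right, is a [2,3] shift of propargylamine N-oxides to O-allenyl hydroxylamines. Comparing the two sides, C6-O3 forms and C2-N8 breaks. The oxygen stays bound to N8 and now also links it to C6, and both formal charges are gone from the product as drawn. C7-C2 rises to a double bond, and the product draws C6-C7 as a double bond in place of the triple bond, which leaves C6, C7 and C2 as an allene.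

The saddle point of this step and the minima on both sides were optimised at B3LYP-D3(BJ)/def2-SVP, and each other level named here is a single point on those geometries. How high is the barrier at the level of the optimisation? What do the other levels give for the barrier and for the reaction energy, and by how much does each barrier differ from the first?

What follows is electronic energy at B3LYP-D3(BJ)/def2-SVP in the gas phase wherever nothing else is named, with each barrier counted from the reactant at its lowest located minimum. For the level of the optimisation, the calculation arrives at a barrier of 12.8 kcal/mol in electronic energy above the reactant at its lowest located minimum at B3LYP-D3(BJ)/def2-SVP in the gas phase. Between the two sides the step has a -19.0 kcal/mol reaction energy in electronic energy between the separate, relaxed molecules of the two sides at B3LYP-D3(BJ)/def2-SVP in the gas phase.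

The first single point is B3LYP/6-31G(d). The saddle point there stands at a barrier of 15.4 kcal/mol in electronic energy above the reactant at its lowest located minimum at B3LYP/6-31G(d)//B3LYP-D3(BJ)/def2-SVP in the gas phase. For the two sides, the computed value is a -17.5 kcal/mol reaction energy in electronic energy between the separate, relaxed molecules of the two sides at B3LYP/6-31G(d)//B3LYP-D3(BJ)/def2-SVP in the gas phase. In electronic energy in the gas phase, the change from B3LYP-D3(BJ)/def2-SVP to B3LYP/6-31G(d)//B3LYP-D3(BJ)/def2-SVP raises the barrier, counted from the reactant at its lowest located minimum, by 2.6 kcal/mol.

Another functional and another basis set enter with ωB97M-V/def2-TZVP. The saddle point now stands at a barrier of 22.8 kcal/mol in electronic energy above the reactant at its lowest located minimum at ωB97M-V/def2-TZVP//B3LYP-D3(BJ)/def2-SVP in the gas phase. The two sides are separated by a -12.9 kcal/mol reaction energy in electronic energy between the separate, relaxed molecules of the two sides at ωB97M-V/def2-TZVP//B3LYP-D3(BJ)/def2-SVP in the gas phase. In electronic energy in the gas phase, the change from B3LYP-D3(BJ)/def2-SVP to ωB97M-V/def2-TZVP//B3LYP-D3(BJ)/def2-SVP raises the barrier, counted from the reactant at its lowest located minimum, by 10.0 kcal/mol.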